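The starting molecule `CO[C:1]1=[CH:8][C@H:5]2[C:10](=O)[O:9][C@:4]1(C(F)(F)F)[CH:2]=[CH:3]2` has its trifluoromethyl group on C4 and its methoxy group on C1, the carbon next door. C4 also carries the ring oxygen O9 and is bonded to C2. At the other end of the bicycle, C5 carries one hydrogen and is bonded to the carbonyl carbon C10, to C3 and to C8. The whole step, with its labels, is `CO[C:1]1=[CH:8][C@H:5]2[C:10](=O)[O:9][C@:4]1(C(F)(F)F)[CH:2]=[CH:3]2>>O=[C:10]=[O:9].CO[c:1]1[c:4](C(F)(F)F)[cH:2][cH:3][cH:5][cH:8]1`. The step drawn here, read from left to right, is a retro-Diels-Alder loss of carbon dioxide from the bicyclic adduct of a 2-pyrone and an alkyne.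

C4 and C5 are joined through C1 and C8, which share a double bond, through C2 and C3, which share another, and through the ester link of O9 and C10. The product side holds two molecules. One is carbon dioxide, `O=[C:10]=[O:9]`, made up of C10, O9 and the carbonyl oxygen. The other is `CO[c:1]1[c:4](C(F)(F)F)[cH:2][cH:3][cH:5][cH:8]1`, a benzene ring of C1, C4, C2, C3, C5 and C8 with its two substituents on neighbouring carbons.

Two bonds break: C5-C10 and C4-O9. No two atoms are bonded on the right that were apart on the left; what is new there is bond order. O9-C10 rises to a double bond. C5-C3, C5-C8, C2-C4 and C4-C1 gain double-bond character as bonds of the benzene ring, and C3-C2 and C8-C1 are ring bonds of it as well. C4 and C5 each have four neighbours on the left and three on the right.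

A reaction energy is the difference between the separate, relaxed molecules of the two sides; the geometries come from B3LYP-D3(BJ)/def2-SVP and stay the same at both levels; the energies are electronic, in the gas phase. At M06-2X/def2-TZVP this step's reaction energy is -47.8 kcal/mol; at ωB97M-V/def2-TZVP it is -45.2 kcal/mol: the reaction energy shifts by +2.6 kcal/mol. Among the 367 steps counted for this class, the same change of level shifts the reaction energy by +2.7 kcal/mol in the median, by +2.4 kcal/mol to +3.2 kcal/mol in eight of ten; this step is among those counted and lies inside that span. On a further step of the class, its reaction energy at M06-2X/def2-TZVP plus 2.7 kcal/mol stands for the one at ωB97M-V/def2-TZVP; 0.5 kcal/mol is the margin, as far as that span reaches from the median; it is the shift's spread that the margin measures: how near either level comes to the true value is another matter. On this step: -47.8 kcal/mol plus 2.7 kcal/mol gives -45.1 kcal/mol, where ωB97M-V/def2-TZVP gives -45.2 kcal/mol; the two values lie 0.1 kcal/mol apart, inside the margin.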